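Notes to self on the ring opening of `N#Cc1cccc([C@@H:7]2[CH2:2][C:8](=O)[O:5]2)c1`. What the forecaster could see: the drawn structures, the list of bonds that change, the method and the medium. What it could not see: any number from the calculation, neither an energy nor a length.

The structures as drawn. The reactant is a four-membered ring made of C7, C2, C8 and O5. C7 carries the aryl group, and that aryl group has a cyano group in the meta position. C8 is the carbonyl carbon of the ring ester, and C2 is the methylene between C7 and C8. The products are the aldehyde `N#Cc1cccc([CH:7]=[O:5])c1` and `[CH2:2]=[C:8]=O`. Two ring bonds go: C2-C7 breaks and O5-C8 breaks. The other two ring bonds stay. C7-O5 rises to a double bond in the aldehyde. C2-C8 rises to a double bond in the second fragment. With labels the whole thing is `N#Cc1cccc([C@@H:7]2[CH2:2][C:8](=O)[O:5]2)c1>>N#Cc1cccc([CH:7]=[O:5])c1.O=[C:8]=[CH2:2]`.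

Now the forecast, retold briefly. The forecaster reasoned that a four-centre fragmentation of this kind should run unevenly and should cost a good deal of energy. It thought that bonding would be poorly developed on both sides at the top of the path. The forecaster argued that the aryl group could spread out radical or cationic character at C7, so C2-C7 should be the bond that stretches further. O5-C8 was expected to stay the shorter of the two, since the forecaster thought that C8 would keep its partial double bond to its own oxygen. The meta cyano group was expected to push the barrier up slightly, because the forecaster assumed that it would disfavour positive character at C7. On the look of the transition state the forecaster guessed central. For the barrier the forecaster reasoned from a one-molecule fragmentation of a small ring ester that the aryl group would help along.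

On to the calculation, geometry first. How long are the two breaking bonds to begin with? The optimised reactant has C2-C7 measuring 1.55 Å at the reactant end of the path and O5-C8 measuring 1.37 Å. The saddle point is a proper one, with a single imaginary frequency of 378i cm-1. There the carbon-carbon bond of the ring shows up as C2-C7 measuring 2.41 Å at the transition state. The forecast of 2.10 Å for C2-C7 was 0.31 Å too short. The ring ester bond comes out as O5-C8 measuring 1.63 Å. For this length, the forecast of 1.90 Å for O5-C8 was 0.27 Å too long.

Next question: how far has each bond come in terms of bonding? A convention to keep in mind: the bond orders are of Wiberg's kind, in the IAO basis and the charges are IAO charges, at B3LYP-D3(BJ)/def2-SVP. In the computed structure C2-C7 stands at 68% of its change in bond order at the transition state, while O5-C8 stands at 44% of its change in bond order. The other two ring bonds show a C2-C8 bond order of 1.36 and a C7-O5 bond order of 1.34. Worth noting as well: on average the two breaking bonds stand at 56% of their change in bond order. Where the transition state sits on the path: the blind forecast that the transition state would be central holds: the transition state is central.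

Last, the energies. Convention for my own later use: barriers are counted from the reactant at its lowest located minimum; unless something else is named they are given in enthalpy, in the gas phase, at ωB97M-V/def2-TZVP//B3LYP-D3(BJ)/def2-SVP. The overall balance of the fragmentation is a reaction energy in enthalpy between the separate, relaxed molecules of the two sides at ωB97M-V/def2-TZVP//B3LYP-D3(BJ)/def2-SVP in the gas phase that comes to 24.6 kcal/mol. How high is the climb? On the optimised geometry the calculation finds a barrier of 44.8 kcal/mol in enthalpy above the reactant at its lowest located minimum at B3LYP-D3(BJ)/def2-SVP in the gas phase. The reference value for these notes is a barrier of 51.8 kcal/mol in enthalpy above the reactant at its lowest located minimum at ωB97M-V/def2-TZVP//B3LYP-D3(BJ)/def2-SVP in the gas phase. The blind forecast of 42.0 kcal/mol for the barrier in enthalpy above the reactant at its lowest located minimum at ωB97M-V/def2-TZVP//B3LYP-D3(BJ)/def2-SVP in the gas phase was 9.8 kcal/mol too low.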